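`Fc1cccc([N:7]=[N+:3]=[N-:9])c1.N#CC[CH:4]=[CH2:6]>>N#CC[C@H:4]1[N:9]=[N:3][N:7](c2cccc(F)c2)[CH2:6]1`

`Fc1cccc([N:7]=[N+:3]=[N-:9])c1.CO[CH:4]=[CH2:6]>>CO[C@H:4]1[N:9]=[N:3][N:7](c2cccc(F)c2)[CH2:6]1`

One class holds both reactions shown: taken from left to right as drawn, either one is a 1,3-dipolar cycloaddition of an azide to an alkene.

The left-hand side of the cyanomethyl member and of the methoxy member holds the same azide: a chain of three nitrogen atoms, N7, N3 and N9, with a fluorophenyl ring on N7 and the fluorine meta to N7. N3 carries a formal positive charge and N9 a formal negative one. Beside the azide stands, in each member, an alkene with a terminal methylene carbon, C6, doubly bonded to C4. The right-hand side of each member is a single molecule with a five-membered ring of N7, N3, N9, C4 and C6. Two bonds are new there: N7-C6 forms between the ring-bearing nitrogen and the methylene end, and N9-C4 forms between the terminal nitrogen and the substituted alkene carbon. N7-N3 drops to a single bond, C6-C4 drops to a single bond, and the two formal charges are gone. The one group that is changed stands on C4. In the cyanomethyl member it is attached through a methylene carbon that carries a cyano group; in the methoxy member it is attached through an oxygen that carries a methyl group. On the left-hand side and on the right-hand side alike, that group is bonded directly to C4, an atom whose bonds change.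

What is compared throughout is the electronic reaction energy in the gas phase; the same structures, those optimised at B3LYP-D3(BJ)/def2-SVP, are used at both levels; two reaction energies within 1.0 kcal/mol of each other are too close to call; otherwise the more negative one is named as the lower; either member's reaction energy is a difference between the separate, relaxed molecules of the two sides: right-hand side less left-hand side.

At B3LYP-D3(BJ)/def2-SVP the cyanomethyl member shows a reaction energy of -29.3 kcal/mol, the methoxy member one of -26.4 kcal/mol; the two differ by 2.9 kcal/mol, with the cyanomethyl member the lower.

For the reaction energy at B3LYP-D3(BJ)/def2-TZVP the calculation returns -22.9 kcal/mol for the cyanomethyl member and -20.3 kcal/mol for the methoxy member; the two differ by 2.6 kcal/mol, with the cyanomethyl member the lower.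

The difference, the methoxy member's reaction energy less the cyanomethyl member's, is itself a reaction energy: that of a formal exchange, the methoxy member's reaction run forwards and the cyanomethyl member's run backwards.

As the level changes, the cyanomethyl member's reaction energy shifts by +6.4 kcal/mol, the methoxy member's by +6.1 kcal/mol: the difference goes from +2.9 kcal/mol to +2.6 kcal/mol, a change of 0.3 kcal/mol.

Within the class (837 counted pairs from 758 reactions), one reaction energy shifts by 6.8 kcal/mol and a pair's difference by 0.5 kcal/mol (median sizes); in eight pairs out of ten the difference changes by 1.0 kcal/mol at most; 574 pairs can be ranked at B3LYP-D3(BJ)/def2-SVP, and at B3LYP-D3(BJ)/def2-TZVP the ranking is unchanged in 490, reversed in 1 and lost, as too close, in 83; the pairs counted for the class include this pair.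

If a further pair from the class is to be judged, the difference at B3LYP-D3(BJ)/def2-SVP serves as the estimate at B3LYP-D3(BJ)/def2-TZVP, to within 1.0 kcal/mol eight times out of ten; the ranking is kept in 490 of 574 ranked pairs; one reaction energy alone shifts by 6.8 kcal/mol in the median, at least double the 0.5 kcal/mol of a difference; the 1.0 kcal/mol reflects how the differences scatter, not how accurate either level is.

The rule, applied to this pair, misses by 0.3 kcal/mol, within the 1.0 kcal/mol allowed; and the cyanomethyl member keeps the lower reaction energy from B3LYP-D3(BJ)/def2-SVP to B3LYP-D3(BJ)/def2-TZVP.

How often such an estimate holds was counted on some computed cases of the class; for further cases it may hold less often.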